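Start with what is drawn. The first substrate, `N[C:6]1(O)[C:7](=O)[O:8][CH2:9]1`, is a four-membered lactone: C6 is bonded to the carbonyl carbon C7, C7 to the ring oxygen O8, O8 to the methylene carbon C9, and C9 back to C6. In the reaction `N[C:6]1(O)[C:7](=O)[O:8][CH2:9]1>>N[C:6](O)=[CH2:9].O=[C:7]=[O:8]` the ring comes apart into an alkene and carbon dioxide. C6-C7 breaks and C9-O8 breaks, while C6-C9 rises to a double bond and C7-O8 rises to a double bond. C6 carries a hydroxyl group and an amino group. The second substrate, `O=[C:7]1[O:8][CH2:9][CH:6]1O`, keeps the hydroxyl group on C6 and has a hydrogen where the amino group stood; its alkene product is `[CH2:9]=[CH:6]O` in place of `[CH2:9]=[C:6](N)O`. The change therefore sits directly on an atom that gives up a bond, and next to C9 and C7.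

From the structures alone, the forecaster reasoned that the carbon-oxygen bond of the ring would loosen ahead of the carbon-carbon bond, so that C9 would turn positive while the new double bond would be only partly made. It reasoned that a nitrogen lone pair on C6 would push electron density through that growing double bond toward C9. The forecaster also thought that the reactant with two heteroatoms on C6 would be relieved as C6 flattened. The forecaster expected the amino member to have the lower barrier, and it expected the margin to be limited since the group would sit on C6 and not on C9 itself.

For the energies, the level is ωB97M-V/def2-TZVP//B3LYP-D3(BJ)/def2-SVP in the gas phase and the energies are given in electronic energy, unless something else is named; a barrier is counted from the minimum at the reactant end of the path. On the order of the two barriers, the blind forecast that the amino member would have the lower barrier does not hold: the barrier in electronic energy above the minimum at the reactant end of the path at ωB97M-V/def2-TZVP//B3LYP-D3(BJ)/def2-SVP in the gas phase for the hydrogen member, 42.5 kcal/mol, is lower than that for the amino member, 44.2 kcal/mol. The blind forecast of 5.0 kcal/mol for the gap by which the amino member would lie below the other, both barriers taken in electronic energy above the minimum at the reactant end of the path at ωB97M-V/def2-TZVP//B3LYP-D3(BJ)/def2-SVP in the gas phase, came out 6.7 kcal/mol too large. Going from one member to the other, the barrier in electronic energy above the minimum at the reactant end of the path at ωB97M-V/def2-TZVP//B3LYP-D3(BJ)/def2-SVP in the gas phase of the amino member lies 1.7 kcal/mol above that of the hydrogen member.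

Now the two transition states, in each of which the reacting atoms form a ring of four. A word on terms: by bond order is meant the Wiberg bond order in the IAO basis, by charge the IAO charge, at B3LYP-D3(BJ)/def2-SVP. The substituent stands on C6. The bond to ask about is C6-C7, set against C9-O8. In the calculation, at the transition state of the amino member, C9-O8 is further along than C6-C7, and at the transition state of the hydrogen member, C6-C7 is less advanced than C9-O8. As to the place along the path, the transition state is central in both members. Across the distances and the other atoms, the two members are about the same in the C6-C7 distance, the C9-O8 distance, the charge on C9, the charge on O8 and the charge on C7, all at the transition state. That leaves C6 itself, where the charge on C6 at the transition state of the hydrogen member, -0.01 e, is more negative than that at the transition state of the amino member, 0.20 e. At the end of the step, the reaction energy in electronic energy between the minima at the two ends of the path at ωB97M-V/def2-TZVP//B3LYP-D3(BJ)/def2-SVP in the gas phase for the amino member, -21.7 kcal/mol, is lower than that for the hydrogen member, -19.0 kcal/mol. With the energies taken at the level of the geometries, the amino member has a barrier of 39.9 kcal/mol in electronic energy above the minimum at the reactant end of the path at B3LYP-D3(BJ)/def2-SVP in the gas phase for the amino member. The optimised structures of the other path give a barrier of 38.4 kcal/mol in electronic energy above the minimum at the reactant end of the path at B3LYP-D3(BJ)/def2-SVP in the gas phase for the hydrogen member.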